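What does this azide do with this alkene, atom by atom, and what sits at each reacting atom?

Start from the drawing: `Clc1ccc([N:8]=[N+:6]=[N-:1])cc1.NC(=O)[CH:9]=[CH2:2]>>NC(=O)[C@@H:9]1[N:8](c2ccc(Cl)cc2)[N:6]=[N:1][CH2:2]1`. The step drawn here, read from left to right, is a 1,3-dipolar cycloaddition of an azide to an alkene.

The azide is a chain of three nitrogens, N8, N6 and N1, with N6 in the middle. N8 carries a phenyl ring, and that ring has a chlorine on the carbon para to N8. N1, at the other end, carries no substituent. N6 is drawn with a formal positive charge, and N1 with a formal negative charge. In the alkene, C9 and C2 are joined by the double bond. C9 carries one hydrogen and the amide group, whose carbonyl carbon is bonded directly to C9. C2 is the methylene end, with two hydrogens.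

Now the bonds. The new bond N8-C9 joins the nitrogen bearing the phenyl ring to the carbon bearing the amide group. The new bond N1-C2 joins the unsubstituted nitrogen to the methylene carbon. N8-N6 drops to a single bond, and C9-C2 drops to a single bond. N8 now has three single bonds, to the phenyl ring, to N6 and to C9. The product has a five-membered ring, made up of C9, N8, N6, N1 and C2, and it carries no formal charges. C9 now holds four different neighbours, the hydrogen, the amide group, N8 and C2, and the drawing gives it one definite configuration.

Each barrier stands above the separated molecules; a solvent model enters by single points alone, on the geometries optimised in the gas phase; every barrier here is an electronic energy at B3LYP-D3(BJ)/def2-SVP. This step has a barrier of 13.4 kcal/mol in a conductor-like polarizable continuum model of acetonitrile and one of 11.7 kcal/mol in the SMD (solvation model based on density) continuum model of acetonitrile: a change of -1.7 kcal/mol. In the class as counted, 647 steps, the shifts centre on a median of -1.4 kcal/mol, with eight of ten inside -1.7 kcal/mol to -1.0 kcal/mol; this step, itself counted, lies at the lower edge of that span. Where a further step of this class comes in, the barrier in the conductor-like model of acetonitrile less 1.4 kcal/mol serves as the estimate of the one in the SMD model of acetonitrile; the margin that goes with the estimate is 0.4 kcal/mol, the span's greatest distance from the median; that margin is on the change of model alone. With this step's own numbers the rule reads 13.4 kcal/mol less 1.4 kcal/mol, or 12.0 kcal/mol, while the SMD model of acetonitrile gives 11.7 kcal/mol; the gap, 0.3 kcal/mol, lies inside the margin; with nothing taken off the gap would be 1.7 kcal/mol.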